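`C=[C:7]=[CH2:1].CN(N)[C:6](=O)[O:5]C`

Bonds to make: C1-C6 forms and C7-O5 forms. Bond to break: C6-O5 breaks. I write that down and move on.

Who brings what? The allene `C=[C:7]=[CH2:1]` brings C1 and C7, joined by a double bond as drawn. The other molecule, `CN(N)[C:6](=O)[O:5]C`, brings the carbonyl carbon C6 and the methoxy oxygen O5, joined by a single bond. In the product `C=[C:7]([O:5]C)[CH2:1][C:6](=O)N(C)N` the methoxy group stands on C7, and C1 is a methylene group between C7 and C6. C1-C7 drops to a single bond. The other double bond of the allene stays as drawn.

So the carbon-oxygen bond of the ester part opens and the allene's C1 and C7 go in between. At the saddle point the reacting atoms C1, C7, O5 and C6 form a ring of four atoms.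

Now the question. How high is the barrier for this step? I need a convention: what follows is electronic energy at B3LYP-D3(BJ)/def2-SVP in the gas phase wherever nothing else is named, with each barrier counted from the separated molecules. At the level of the geometries, the calculation finds a barrier in electronic energy above the separated molecules at B3LYP-D3(BJ)/def2-SVP in the gas phase that comes to 52.7 kcal/mol.

What do the other levels give? I take them one after another. Next stands a barrier in electronic energy above the separated molecules at M06-2X/def2-TZVP//B3LYP-D3(BJ)/def2-SVP in the gas phase that comes to 58.1 kcal/mol. By how much does that differ? Set against B3LYP-D3(BJ)/def2-SVP, M06-2X/def2-TZVP//B3LYP-D3(BJ)/def2-SVP raises the barrier, counted from the separated molecules, by 5.5 kcal/mol, both in electronic energy in the gas phase.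

Then the remaining level. Here I get a barrier in electronic energy above the separated molecules at ωB97M-V/def2-TZVP//B3LYP-D3(BJ)/def2-SVP in the gas phase that comes to 56.9 kcal/mol. As for its shift, set against B3LYP-D3(BJ)/def2-SVP, ωB97M-V/def2-TZVP//B3LYP-D3(BJ)/def2-SVP raises the barrier, counted from the separated molecules, by 4.2 kcal/mol, both in electronic energy in the gas phase.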